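`[CH2:1]=[S+:5][O-:8].O=[N+]([O-])c1cccc([C:4]#[CH:7])c1`

The new bonds C1-C4 and O8-C7 have to be made in `[CH2:1]=[S+:5][O-:8].O=[N+]([O-])c1cccc([C:4]#[CH:7])c1>>O=[N+]([O-])c1cccc([C:4]2=[CH:7][O:8][S:5][CH2:1]2)c1`; no atom pair bonded on the left is parted on the right. As drawn, from left to right, this step is a 1,3-dipolar cycloaddition of a sulfine (a thiocarbonyl oxide) to an alkyne. The sulfine carries a methylene end: C1 holds two hydrogens and is joined by a double bond to S5, which bears a formal positive charge, and S5 is bonded to O8, which bears a formal negative charge. Its partner is a terminal alkyne: C4 and C7 share a triple bond, C7 holds one hydrogen, and C4 carries a benzene ring with a nitro group meta to the alkyne. On the right stands a single molecule with a five-membered ring of C1, C4, C7, O8 and S5. C1-S5 drops to a single bond, and C4-C7 drops to a double bond. The formal charges on S5 and O8 are gone. In the ring, C7 holds O8 and its hydrogen, while C4 holds C1 and the nitro-bearing benzene ring.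

The energies are electronic, in the gas phase; only the level of the energy changes: the geometries are those of B3LYP-D3(BJ)/def2-SVP; each reaction energy is taken between the separate, relaxed molecules of the two sides. This step's reaction energy is -66.6 kcal/mol at B3LYP-D3(BJ)/def2-SVP and -47.4 kcal/mol at B3LYP-D3(BJ)/def2-TZVP: the reaction energy shifts by +19.2 kcal/mol. For this class (679 counted steps), the same change of level shifts the reaction energy by +19.0 kcal/mol in the median, by +17.7 kcal/mol to +20.7 kcal/mol in eight of ten; among those counted, this step lies inside that span. With a further step of this class in hand, add 19.0 kcal/mol to the value at B3LYP-D3(BJ)/def2-SVP, and the result estimates its reaction energy at B3LYP-D3(BJ)/def2-TZVP, give or take 1.7 kcal/mol (how far the span above reaches from its median); that margin is on the change of level alone. On this step: -66.6 kcal/mol plus 19.0 kcal/mol gives -47.6 kcal/mol; at B3LYP-D3(BJ)/def2-TZVP the calculation gives -47.4 kcal/mol, a gap of 0.2 kcal/mol, inside the margin.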